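`c1ccc([N+:1](=[CH2:4])[O-:6])cc1.COC(=O)C[C:2]#[CH:8]>>COC(=O)C[C:2]1=[CH:8][CH2:4][N:1](c2ccccc2)[O:6]1`

`CC[N+:1](=[CH2:4])[O-:6].COC(=O)C[C:2]#[CH:8]>>CC[N:1]1[CH2:4][CH:8]=[C:2](CC(=O)OC)[O:6]1`

The pair shown is made of two reactions of a single class: each time, from left to right as drawn, a 1,3-dipolar cycloaddition of a nitrone to an alkyne.

The single change between the two structures is the group on N1: a phenyl group in the phenyl member, an ethyl group in the ethyl member. On the left-hand side of each reaction stand two separate molecules. One is the nitrone, in which N1 bears a formal positive charge, is double-bonded to the methylene carbon C4 and is single-bonded to O6, which bears a formal negative charge. The other is an alkyne: C8 is its terminal carbon, triple-bonded to C2, and C2 carries a methylene group joined to a methyl ester. On the right-hand side of each reaction stands one molecule with no formal charges and a ring of five atoms: N1, C4, C8, C2 and O6. The right-hand side has two bonds that the left-hand side lacks: C4-C8 forms, and O6-C2 forms. C4-N1 drops to a single bond, and the triple bond C8-C2 becomes a double bond. No pair of atoms bonded on the left-hand side stands apart on the right-hand side. On both sides the changed group sits directly on N1, an atom whose bonds change, and N1 is bonded to C4 and O6, the two atoms that gain the new bonds to the alkyne carbons. The phenyl group is attached through a ring carbon, the ethyl group through its methylene carbon.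

Structures are not part of the comparison: reactants and products are those optimised at B3LYP-D3(BJ)/def2-SVP for both levels; the four reaction energies are electronic energies, computed for the gas phase; lower means more negative or less positive, and a lower member is named only where the two differ by more than 1.0 kcal/mol; a reaction energy is, for both members, the difference between the separate, relaxed molecules of the two sides, left-hand side subtracted from right-hand side.

Taken at B3LYP/def2-SVP, the reaction energy is -51.1 kcal/mol in the phenyl member's case and -47.3 kcal/mol in the ethyl member's: a difference of 3.8 kcal/mol, and the phenyl member lies lower.

The reaction energies at B3LYP-D3(BJ)/def2-SVP are -57.6 kcal/mol (the phenyl member) and -53.6 kcal/mol (the ethyl member): a difference of 4.0 kcal/mol, and the phenyl member lies lower.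

Subtracting the phenyl member's reaction energy from the ethyl member's gives the energy of a formal exchange: the ethyl member's reaction forwards, the phenyl member's backwards.

Between B3LYP/def2-SVP and B3LYP-D3(BJ)/def2-SVP the shifts in reaction energy are -6.5 kcal/mol for the phenyl member, -6.3 kcal/mol for the ethyl member: the difference goes from +3.8 kcal/mol to +4.0 kcal/mol, a change of 0.2 kcal/mol.

For 482 counted pairs from 461 reactions of the class, one reaction energy shifts by 6.6 kcal/mol and a pair's difference by 0.6 kcal/mol (median sizes); in eight pairs out of ten the difference changes by 1.2 kcal/mol at most; 345 pairs can be ranked at B3LYP/def2-SVP, and at B3LYP-D3(BJ)/def2-SVP the ranking is unchanged in 291, reversed in 1 and lost, as too close, in 53; this pair is one of the pairs counted for the class.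

For a pair of the class that was not counted, the difference at B3LYP/def2-SVP serves as the estimate at B3LYP-D3(BJ)/def2-SVP, to within 1.2 kcal/mol eight times out of ten; of the 345 ranked pairs the ranking survives in 291; for a single reaction energy the median shift is 6.6 kcal/mol: at least twice a difference's 0.6 kcal/mol; what is measured is the change of level, not the error of either level.

Held against that rule, this pair's difference changes by 0.2 kcal/mol, within the rule's 1.2 kcal/mol; at B3LYP/def2-SVP as at B3LYP-D3(BJ)/def2-SVP, the lower reaction energy belongs to the phenyl member.

How often such an estimate holds was counted on some computed cases of the class; for further cases it may hold less often.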